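The methyl member: `[BH3-:5][NH3+:1].C/[CH:3]=[N:9]/C>>[BH2:5][NH2:1].C[CH2:3][NH:9]C`

The 3-methoxyphenyl member: `[BH3-:5][NH3+:1].COc1cccc(/[CH:3]=[N:9]/C)c1>>[BH2:5][NH2:1].COc1cccc([CH2:3][NH:9]C)c1`

The pair shown is made of two reactions of a single class: from left to right as drawn, a transfer of two hydrogens from an amine borane to an imine each time.

One group separates the two imines: C3 carries a methyl group in the methyl member and a 3-methoxyphenyl group in the 3-methoxyphenyl member. On the left-hand side of each reaction stand two molecules: the amine borane, with its boron B5 joined to the nitrogen N1, and the imine, with C3 double-bonded to N9. On the right-hand side stand two molecules again: the boron-nitrogen compound, which has neither H1 nor H5, and a secondary amine, which carries both. In both members the right-hand side has two bonds that the left-hand side lacks, H1-N9 and H5-C3. Two bonds of the left-hand side are gone, H1-N1 and B5-H5. C3-N9 drops to a single bond. On both sides of each reaction the changed group stands directly on C3, an atom whose bonds change. In the 3-methoxyphenyl member the ring carbon bound to C3 is next to that atom, and the methoxy group lies further off, on the ring position meta to that carbon.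

Neither the kind of energy nor the level changes: each number is an electronic reaction energy at B3LYP-D3(BJ)/def2-SVP; reactants and products keep their gas-phase structures, and the solvent model is applied to these in a single-point calculation; right-hand side less left-hand side, taken between the separate, relaxed molecules of the two sides: that is either member's reaction energy; a difference of 1.0 kcal/mol or less is too close to call; above that, the lower reaction energy is the more negative or less positive one.

The methyl member has a reaction energy of -26.5 kcal/mol in the gas phase, the 3-methoxyphenyl member one of -23.1 kcal/mol, so that the methyl member lies 3.4 kcal/mol lower.

The reaction energies in a conductor-like polarizable continuum model of acetonitrile are -15.1 kcal/mol (the methyl member) and -12.2 kcal/mol (the 3-methoxyphenyl member), so that the methyl member lies 2.9 kcal/mol lower.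

The 3-methoxyphenyl member's reaction energy less the methyl member's equals the energy of an exchange on paper, in which the 3-methoxyphenyl member's reaction runs forwards and the methyl member's backwards.

From the gas phase to the conductor-like model of acetonitrile, +11.4 kcal/mol is the shift of the methyl member's reaction energy and +10.9 kcal/mol that of the 3-methoxyphenyl member's; with its sign, the difference is +3.4 kcal/mol before and +2.9 kcal/mol after the change, 0.5 kcal/mol apart.

For 151 pairs from 125 reactions of the class, this change of medium shifts a reaction energy by 10.8 kcal/mol and the difference within a pair by 0.5 kcal/mol, median sizes; in eight pairs out of ten the difference changes by at most 1.1 kcal/mol; ranking is possible in the gas phase for 95 pairs: in the conductor-like model of acetonitrile the ranking comes out the same in 91, opposite in none, too close to call in 4; that count includes this pair.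

For a pair of the class that was not counted, the difference in the gas phase is kept as the estimate in the conductor-like model of acetonitrile, with 1.1 kcal/mol either way covering eight cases out of ten; in 91 of the 95 ranked pairs the lower member stays the same; for a single reaction energy the median shift is 10.8 kcal/mol, two times the difference's 0.5 kcal/mol or more; whether the continuum model is right in itself, these counts do not say.

For this pair the rule is off by 0.5 kcal/mol, a miss within the 1.1 kcal/mol that covers eight pairs in ten; and the methyl member keeps the lower reaction energy from the gas phase to the conductor-like model of acetonitrile.

How often such an estimate holds was counted on some computed cases of the class; for further cases it may hold less often.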